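The partner `C[C:1]1=[N+:2]([O-:9])CCC1` is a five-membered ring that holds N2, with C1 as the ring carbon drawn double-bonded to it. C1 carries a methyl group, and N2 carries O9; the formal charges are plus on N2 and minus on O9. The other partner, `C[C:6]#[C:3]c1ncco1`, has a carbon-carbon triple bond, C3-C6. C6 carries a methyl group. C3 carries a five-membered oxazole ring, attached through the ring carbon between that ring's nitrogen and oxygen. The product is `C[C@:1]12CCC[N:2]1[O:9][C:6](C)=[C:3]2c1ncco1`. In it C1 is joined to C3 and O9 to C6, so two bonds form, C1-C3 and O9-C6. A new five-membered ring of C1, N2, O9, C6 and C3 closes onto the old one and shares C1-N2 with it. C1-N2 drops to a single bond, and C3-C6 is drawn as a double bond in the product. C1 ends up with four bonds to carbon and nitrogen and no hydrogen.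

The step drawn here, read from left to right, is a 1,3-dipolar cycloaddition of a nitrone to an alkyne.

How high is the saddle point between these two ends? How much does that figure depend on the method used for the energy, with the structures left as they are? And where does the path end?

The setting, unless another is named: electronic energy, ωB97M-V/def2-TZVP//B3LYP-D3(BJ)/def2-SVP, the gas phase, with a barrier measured from the complex of the two partners. At the transition state the reacting atoms form a ring of five atoms, and the calculation finds a barrier that comes to 17.9 kcal/mol above the complex of the two partners, in electronic energy at ωB97M-V/def2-TZVP//B3LYP-D3(BJ)/def2-SVP in the gas phase.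

That figure belongs to one method among several applied to the same structures. With the saddle point and the minima on both sides kept as optimised at B3LYP-D3(BJ)/def2-SVP, the barrier in electronic energy above the complex of the two partners in the gas phase comes to 16.4 kcal/mol at B3LYP-D3(BJ)/def2-SVP, 18.2 kcal/mol at M06-2X/6-311+G(d,p), 17.1 kcal/mol at PBE0-D3(BJ)/def2-TZVP, 21.5 kcal/mol at ωB97X-D/def2-TZVP and 17.9 kcal/mol at ωB97M-V/def2-TZVP. Each of these values can also be read against the value from the method that produced the geometries. In electronic energy in the gas phase, the change from B3LYP-D3(BJ)/def2-SVP to M06-2X/6-311+G(d,p)//B3LYP-D3(BJ)/def2-SVP raises the barrier, counted from the complex of the two partners, by 1.8 kcal/mol. Next, in electronic energy in the gas phase, the change from B3LYP-D3(BJ)/def2-SVP to PBE0-D3(BJ)/def2-TZVP//B3LYP-D3(BJ)/def2-SVP moves the barrier, counted from the complex of the two partners, by 0.7 kcal/mol: the two values count as about the same. The remaining comparison is this one: in electronic energy in the gas phase, the change from B3LYP-D3(BJ)/def2-SVP to ωB97X-D/def2-TZVP//B3LYP-D3(BJ)/def2-SVP raises the barrier, counted from the complex of the two partners, by 5.1 kcal/mol.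

Where does the step lead? The step has a -44.4 kcal/mol reaction energy between the minima at the two ends of the path, in electronic energy at ωB97M-V/def2-TZVP//B3LYP-D3(BJ)/def2-SVP in the gas phase. The path shows a -39.8 kcal/mol reaction energy between the minima at the two ends of the path, in electronic energy at B3LYP-D3(BJ)/def2-SVP in the gas phase.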